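Here are the bonds to be made and broken, read off `CCC(=O)[C:1]1=[CH:13][CH2:3][CH2:9][CH:4]=[C:11]1C.[CH:12]#[CH:6]>>CCC(=O)[c:1]1[cH:13][cH:3][cH:9][cH:4][c:11]1C.[CH2:12]=[CH2:6]`: H3-C12 and H9-C6 form, H3-C3 and C9-H9 break. The step drawn here, read from left to right, is a transfer of two hydrogens from a cyclohexadiene to an alkyne, drawn as one step.

You will want the structures in front of you, so take the left-hand side. One partner is a six-membered carbon ring with two double bonds, a ketone side chain and a methyl group on neighbouring ring carbons. The ketone group stands on C1, the methyl group on C11. The double bonds are C1-C13 and C4-C11, and a single bond joins C1 to C11. Between C13 and C4 lie C3 and C9, two ring neighbours that each hold two hydrogens: H3 is one of those on C3, H9 one of those on C9. The other partner is an alkyne of two carbons, C12 and C6, joined by a triple bond, with one hydrogen on each.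

Now read the right-hand side. The former H3 stands on C12 and the former H9 on C6, and C12-C6 is drawn as a double bond. The ring is a benzene ring that still carries the ketone group and the methyl group, and C3 and C9 each hold one hydrogen there. C3-C9, C3-C13 and C9-C4 gain double-bond character.

You can follow the path from the left-hand side to the right-hand side now, with two conventions in mind. Unless the sentence names something else, read every energy as electronic energy at B3LYP-D3(BJ)/def2-SVP in the gas phase and every barrier as measured from the complex of the two partners. Bond orders are Wiberg bond orders in the IAO basis.

Where does the transition state lie? The transition state comes at 49% of the stretch of the path in which the bonds change. How far have the four bonds come by that point? The four forming and breaking bonds have made 34% of their change in bond order at the transition state, on average: by that measure (under 40% early, over 60% late) it is early; where it lies on the way, in per cent of the stretch, is another measure. Keep your eye on H3 between C3 and C12, and on H9 between C9 and C6: at 49% of the stretch of the path in which the bonds change, the electronic energy at B3LYP-D3(BJ)/def2-SVP in the gas phase is 28.0 kcal/mol above the complex of the two partners, with H3-C12 at 1.50 Å (bond order 0.32), H9-C6 at 1.53 Å (0.30), H3-C3 at 1.26 Å (0.59), C9-H9 at 1.24 Å (0.62).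

How high is the barrier? The climb comes out as a 28.0 kcal/mol barrier above the complex of the two partners, in electronic energy at B3LYP-D3(BJ)/def2-SVP in the gas phase, and beside it stands a 38.2 kcal/mol barrier above the complex of the two partners, in electronic energy at ωB97M-V/def2-TZVP//B3LYP-D3(BJ)/def2-SVP in the gas phase.

Do the bonds change together or one after the other? Along the path H3-C12 and H9-C6 change together, and along the path H3-C3 and C9-H9 change together.

Turn now to C12 and C6, the carbons that take up H3 and H9: at 100% of the stretch of the path in which the bonds change, the electronic energy at B3LYP-D3(BJ)/def2-SVP in the gas phase is 33.1 kcal/mol below the complex of the two partners, with H3-C12 at 1.08 Å (bond order 0.91), H9-C6 at 1.08 Å (0.90), H3-C3 at 1.87 Å (0.05), C9-H9 at 1.86 Å (0.05). The point at 100% of that stretch is not the path's end: its energy stands 21.3 kcal/mol above the minimum at the product end of the path. The calculation gives a reaction energy of -54.4 kcal/mol between the minima at the two ends of the path, in electronic energy at B3LYP-D3(BJ)/def2-SVP in the gas phase.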